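As drawn, the diene `[CH2:3]=[CH:7]/[CH:2]=[CH:8]/OC` carries a methoxy group on C8, one end of its four-carbon chain, while the other end, C3, is an unsubstituted methylene. The partner `COC[CH:1]=[O:9]` is an aldehyde whose carbonyl carbon C1 bears a methoxymethyl group. In the product `COC[C@@H:1]1[O:9][CH2:3][CH:7]=[CH:2][C@H:8]1OC` a six-membered ring has closed: C8-C1 forms, C3-O9 forms, C2-C7 rises to a double bond, and C1-O9, C3-C7 and C2-C8 drop to single bonds.

The forecaster mistakenly reasoned that the methoxy group on C8 should make that end the nucleophilic terminus of the diene, when in fact such a donor makes the far end, C3, the nucleophilic one. It reasoned that the methoxymethyl group would help the carbonyl group only mildly by induction. The forecaster concluded that the barrier should lie somewhat below that of an unsubstituted case. For the reaction energy the forecaster argued that trading two pi bonds for two sigma bonds should release energy, and it thought that the strength of the carbonyl pi bond would trim that gain. It also expected the lost conjugation of the methoxy group with the diene to trim it slightly.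

A convention is needed before any energy is quoted: unless something else is named, an energy here is an electronic energy at ωB97M-V/def2-TZVP on geometries from B3LYP-D3(BJ)/def2-SVP in the gas phase, and a barrier is counted from the separated molecules. The calculation then gives a barrier of 28.2 kcal/mol in electronic energy above the separated molecules at ωB97M-V/def2-TZVP//B3LYP-D3(BJ)/def2-SVP in the gas phase. On the height of the saddle point, the blind forecast of 23.0 kcal/mol for the barrier in electronic energy above the separated molecules at ωB97M-V/def2-TZVP//B3LYP-D3(BJ)/def2-SVP in the gas phase came out 5.2 kcal/mol too low. For the overall change the calculation gives a reaction energy of -22.7 kcal/mol in electronic energy between the separate, relaxed molecules of the two sides at ωB97M-V/def2-TZVP//B3LYP-D3(BJ)/def2-SVP in the gas phase, and the blind forecast of -26.0 kcal/mol for the reaction energy in electronic energy between the separate, relaxed molecules of the two sides at ωB97M-V/def2-TZVP//B3LYP-D3(BJ)/def2-SVP in the gas phase came out 3.3 kcal/mol too low.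

The same saddle point can be quoted in other kinds of energy. Zero-point energy is the vibrational energy that a molecule keeps even in its lowest vibrational state. According to the calculation, going from electronic energy to electronic energy with zero-point energy raises the barrier by 2.2 kcal/mol. For the next kind, going from electronic energy to enthalpy raises the barrier by 1.2 kcal/mol. With the harmonic treatment of all modes, going from electronic energy to free energy (harmonic, 1 atm) raises the barrier by 15.7 kcal/mol. Changing the handling of the low modes, the calculation gives a barrier of 44.4 kcal/mol in free energy (low modes after Grimme, 1 atm) above the separated molecules at ωB97M-V/def2-TZVP//B3LYP-D3(BJ)/def2-SVP in the gas phase. Changing the standard state as well, it gives a barrier of 42.6 kcal/mol in free energy (low modes after Grimme, 1 M) above the separated molecules at ωB97M-V/def2-TZVP//B3LYP-D3(BJ)/def2-SVP in the gas phase.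

There remains the starting point of the count. The two molecules can form a complex ahead of the saddle point, and from there the calculation gives a barrier of 29.9 kcal/mol in electronic energy above the complex of the two partners at ωB97M-V/def2-TZVP//B3LYP-D3(BJ)/def2-SVP in the gas phase. In the free energy with the same treatment of low modes and standard state as above, it gives a barrier of 33.4 kcal/mol in free energy (low modes after Grimme, 1 M) above the complex of the two partners at ωB97M-V/def2-TZVP//B3LYP-D3(BJ)/def2-SVP in the gas phase.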